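Two bonds have to be made in `CC(=O)O/[CH:6]=[CH:2]/[CH:1]=[CH:7]/C.C/[CH:8]=[CH:5]\C=O>>CC(=O)O[C@H:6]1[CH:2]=[CH:1][C@@H:7](C)[C@H:5](C=O)[C@@H:8]1C`: C7-C5 and C6-C8. As drawn, from left to right, this step is a Diels-Alder reaction. The drawn double bonds C7-C1, C2-C6 and C5-C8 each drop to a single bond, and C1-C2 rises to a double bond. C7 carries a methyl group and C6 the acetoxy group; C5 carries the formyl group and C8 a methyl group. C7 is joined to C5 and C6 to C8, so a ring of six carbons closes in the product. The transition state under discussion is the exo one, and its reacting atoms form a ring of six atoms.

What the structures leave open is a matter of numbers. How high does this saddle point stand? Which kind of energy is meant when one value is quoted, and from which starting point is it counted? Energies are given in electronic energy at ωB97M-V/def2-TZVP//B3LYP-D3(BJ)/def2-SVP in the gas phase and a barrier is counted from the separated molecules, unless something else is named. On that convention the calculation gives a barrier that comes to 21.8 kcal/mol in electronic energy above the separated molecules at ωB97M-V/def2-TZVP//B3LYP-D3(BJ)/def2-SVP in the gas phase.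

The bare electronic energy opens a series of kinds of energy. With zero-point energy the same saddle point has a barrier that comes to 23.8 kcal/mol in electronic energy with zero-point energy above the separated molecules at ωB97M-V/def2-TZVP//B3LYP-D3(BJ)/def2-SVP in the gas phase. The enthalpy counterpart is a barrier that comes to 22.8 kcal/mol in enthalpy above the separated molecules at ωB97M-V/def2-TZVP//B3LYP-D3(BJ)/def2-SVP in the gas phase. Free energy comes next, and the step carries a barrier that comes to 37.7 kcal/mol in free energy (harmonic, 1 atm) above the separated molecules at ωB97M-V/def2-TZVP//B3LYP-D3(BJ)/def2-SVP in the gas phase. Treating the low modes after Grimme brings a barrier that comes to 38.2 kcal/mol in free energy (low modes after Grimme, 1 atm) above the separated molecules at ωB97M-V/def2-TZVP//B3LYP-D3(BJ)/def2-SVP in the gas phase. The standard state of a solute's free energy is the reference concentration at which every species is taken to be present. On the molar reference the harmonic treatment gives a barrier that comes to 35.8 kcal/mol in free energy (harmonic, 1 M) above the separated molecules at ωB97M-V/def2-TZVP//B3LYP-D3(BJ)/def2-SVP in the gas phase. The low modes after Grimme, on that same reference, give a barrier that comes to 36.3 kcal/mol in free energy (low modes after Grimme, 1 M) above the separated molecules at ωB97M-V/def2-TZVP//B3LYP-D3(BJ)/def2-SVP in the gas phase.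

Until now every value has started from the separated molecules. Where else can the count begin? The two partners also form a complex, and this minimum is a starting point of its own. From the complex the count in electronic energy is a barrier that comes to 21.9 kcal/mol in electronic energy above the complex of the two partners at ωB97M-V/def2-TZVP//B3LYP-D3(BJ)/def2-SVP in the gas phase. In free energy the same complex gives a barrier that comes to 27.6 kcal/mol in free energy (harmonic, 1 M) above the complex of the two partners at ωB97M-V/def2-TZVP//B3LYP-D3(BJ)/def2-SVP in the gas phase. The geometries come from another method, and the two zeros can be compared there as well. For those geometries, counted from the complex of the two partners the barrier in electronic energy at B3LYP-D3(BJ)/def2-SVP in the gas phase is 1.9 kcal/mol higher than counted from the separated molecules. Keep basis-set superposition in mind: with a double-zeta basis, partners that sit close use each other's basis functions, so the complex and the saddle point both come out a few kcal/mol too low relative to the separated molecules.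

What remains is where the step leads. The step has a -40.8 kcal/mol reaction energy in electronic energy between the minima at the two ends of the path at ωB97M-V/def2-TZVP//B3LYP-D3(BJ)/def2-SVP in the gas phase. The calculation also finds a -34.7 kcal/mol reaction energy in electronic energy between the minima at the two ends of the path at B3LYP-D3(BJ)/def2-SVP in the gas phase.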